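The selenide `CC[Se:7]C` has its selenium atom, Se7, flanked by an ethyl group and a methyl group. The peracid `[O:6]=[C:9]([O:5][OH:3])C(F)(F)F` has a trifluoromethyl group on C9; the same carbon holds O6 by a double bond and O5 by a single bond. O5 is joined to O3, and O3 carries H3. Drawn as a whole, the step reads `CC[Se:7]C.FC(F)(F)[C:9](=[O:6])[O:5][OH:3]>>CC[Se@@:7](C)=[O:3].FC(F)(F)[C:9]([OH:6])=[O:5]`. As drawn, from left to right, this step is an oxidation of a selenide to the selenoxide by a peracid.

Comparing the two sides, two bonds form, Se7-O3 and H3-O6, and two break, O3-H3 and O3-O5. O3 stands in three of these four bonds: it parts from O5 and H3 and ends on Se7. H3 passes from O3 to O6. At C9, C9-O6 drops to a single bond and O5-C9 rises to a double bond. On the right, Se7 holds the ethyl group, the methyl group and O3, and is drawn with a defined configuration. The trifluoromethyl group, the ethyl group and the methyl group appear unchanged on both sides.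

The open matters are where along the path the energy peaks, how high that peak is and in what sequence these bonds move. To measure the path, one convention holds: unless something else is named, barriers are counted from the complex of the two partners and given in electronic energy, in the gas phase, at B3LYP-D3(BJ)/def2-SVP. For the progress of each bond, bond orders are Wiberg bond orders in the IAO basis.

Where does the transition state lie? The transition state lies at 13% of the stretch of the path in which the bonds change. How far have the bonds come there? Early or late is judged here by the bond orders: on average the four forming and breaking bonds have come 13% of their way at the transition state (early under 40%, late over 60%), which makes it early; the place on the way, in per cent of the stretch, is a second measure. How does O3-H3 stand there beside Se7-O3 and O3-O5? At the transition state, Se7-O3 is further along than O3-H3, and at the transition state, O3-H3 is less advanced than O3-O5. How high is this saddle point? The calculation gives a barrier of 7.8 kcal/mol at B3LYP-D3(BJ)/def2-SVP in the gas phase, in electronic energy, above the complex of the two partners. Beside it stands a barrier of 12.9 kcal/mol at ωB97M-V/def2-TZVP//B3LYP-D3(BJ)/def2-SVP in the gas phase, in electronic energy, above the complex of the two partners.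

The bonds to watch next are Se7-O3 and O3-O5. 52% of the way along the stretch of the path in which the bonds change, the electronic energy at B3LYP-D3(BJ)/def2-SVP in the gas phase lies 0.3 kcal/mol below the complex of the two partners; Se7-O3 measures 2.04 Å (bond order 0.72), H3-O6 measures 1.82 Å (0.11), O3-H3 measures 1.01 Å (0.74), O3-O5 measures 2.09 Å (0.23). Do the forming and breaking bonds change together or one after the other? Along the path O3-H3 lags behind O3-O5, and along the path O3-H3 lags behind Se7-O3. And what of the two bonds at H3? Along the path H3-O6 and O3-H3 change together. Over the whole reaction, the path runs in one stage.

The atom to watch now is H3, with its bonds O3-H3 and H3-O6. 100% of the way along the stretch of the path in which the bonds change, the electronic energy at B3LYP-D3(BJ)/def2-SVP in the gas phase lies 21.3 kcal/mol below the complex of the two partners; Se7-O3 measures 1.73 Å (bond order 1.06), H3-O6 measures 1.14 Å (0.56), O3-H3 measures 1.41 Å (0.29), O3-O5 measures 2.46 Å (0.02). At 100% of that stretch the path is not yet at its end: the energy there lies 21.6 kcal/mol above the minimum at the product end of the path. The whole step has a reaction energy of -42.9 kcal/mol at B3LYP-D3(BJ)/def2-SVP in the gas phase, in electronic energy, between the minima at the two ends of the path.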